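`Br[C:4]([CH:8]=[C:1]=[O:7])=[O:6].[CH2:9]=[O:5]>>Br[C:4]1=[CH:8][C:1](=[O:7])[O:5][CH2:9][O:6]1`

`Br[C:4]([CH:8]=[C:1]=[O:7])=[O:6].C[CH:9]=[O:5]>>C[C@H:9]1[O:6][C:4](Br)=[CH:8][C:1](=[O:7])[O:5]1`

As drawn, from left to right, either reaction is a [4+2] cycloaddition of an alpha-oxoketene with a carbonyl compound to a 1,3-dioxin-4-one.

Single change between the two structures: one hydrogen on C9 is swapped for a methyl group. The first reaction is the hydrogen member, with formaldehyde as the carbonyl partner; the second is the methyl member, with acetaldehyde. The methyl group sits directly on C9, an atom that gains a bond. Both members share the ketene partner: C4 bears bromine and the carbonyl oxygen O6, and C8 links C4 to the ketene carbon C1, which carries O7. Two bonds form, O6-C9 and C1-O5, and no bond breaks outright. C4-C8 rises to a double bond, while O6-C4, C8-C1 and C9-O5 each drop to a single bond. Each product holds a six-membered ring. In that ring C9 stands between O5 and O6, bromine stays on C4, and O7 remains a carbonyl oxygen on C1.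

Either member's barrier starts from the separated molecules; no lower barrier is named where the two lie within 1.0 kcal/mol; the geometries come from B3LYP-D3(BJ)/def2-SVP for both levels; every barrier below is an electronic energy in the gas phase.

At M06-2X/def2-TZVP one finds a barrier of 6.1 kcal/mol for the hydrogen member and of 3.8 kcal/mol for the methyl member; the gap is 2.3 kcal/mol, and the lower barrier is the methyl member's.

The hydrogen member comes to a barrier of 5.3 kcal/mol at ωB97M-V/def2-TZVP, the methyl member to one of 3.1 kcal/mol: the two lie 2.2 kcal/mol apart, and the methyl member has the lower barrier.

Going from M06-2X/def2-TZVP to ωB97M-V/def2-TZVP, the barrier of the hydrogen member moves by -0.8 kcal/mol, that of the methyl member by -0.7 kcal/mol: the gap (the methyl member's barrier less the hydrogen member's) goes from -2.3 kcal/mol to -2.2 kcal/mol and so moves by 0.1 kcal/mol.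

For the 628 pairs counted in this class, which 377 reactions make up, the median size of a barrier's move is 1.3 kcal/mol, that of a gap's move 0.3 kcal/mol; 0.6 kcal/mol or less holds for eight of ten gaps; among the 302 pairs with a called gap at M06-2X/def2-TZVP the order is the same at ωB97M-V/def2-TZVP for 245, the other way round for none and too close to call for 57; this pair is one of those counted.

For a further pair of this class, what the gap is at M06-2X/def2-TZVP serves as the estimate at ωB97M-V/def2-TZVP, and 0.6 kcal/mol is what eight of ten keep within; a single barrier is another matter: its median move, 1.3 kcal/mol, is at least twice the gap's, 0.3 kcal/mol; the 0.6 kcal/mol comes from the spread of the gaps' moves and holds nothing of the error of either level.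

This pair's own move of the gap, 0.1 kcal/mol, lies within the 0.6 kcal/mol of eight in ten; the order of the two holds, with the methyl member the lower at M06-2X/def2-TZVP as at ωB97M-V/def2-TZVP.

How often such an estimate holds was counted on some computed cases of the class; for further cases it may hold less often.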